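The question: for the step `C1[C@@H]2N1C[C@@H:7]2[OH:1]>>[H][H].C1[C@@H]2N1C[C:7]2=[O:1]`, which bonds change between the named atoms, what correction does its barrier carry, and what margin belongs to a further step with the same bond changes? As drawn, C7 carries a hydroxyl group, whose oxygen is O1 and whose hydrogen is H1, and one hydrogen of its own, H7. A class here gathers steps in which the same bonds change; in this step a hydrogen-hydrogen bond forms, a carbon-hydrogen bond breaks, a hydrogen-oxygen bond breaks and a carbon-oxygen single bond becomes a double bond; its fellow members are steps that start from one molecule, from two public data sets, recomputed here. For the class it counts which bonds change and which of them share an atom, nothing else in the molecule; no member has more than 9 non-hydrogen atoms.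

The reactant `[OH:1][C@H:7]1CN2C[C@@H]12` is a bicyclic amine and a secondary alcohol, with five ring atoms: four carbons and one nitrogen. A three-membered ring of the nitrogen, a methylene carbon and a methine carbon shares its nitrogen-carbon bond with a four-membered ring. That second ring holds the same nitrogen and methine carbon, a further methylene carbon and C7. The nitrogen bears three ring carbons and no hydrogen. C7 is bonded to the methine carbon and to the further methylene carbon, and each of these two neighbours is bonded to the nitrogen. The drawing gives C7 a defined configuration.

In this step C7-H7 breaks and O1-H1 breaks, H1-H7 forms as a new bond, and O1-C7 rises to a double bond. At the saddle point, O1, C7, H7 and H1 form a ring of four atoms. The products are dihydrogen `[H][H]` and the ketone `[O:1]=[C:7]1CN2C[C@@H]12`, whose C7 bears the carbonyl oxygen O1 and no hydrogen.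

The two barriers told here count from the minimum at the reactant end of the path; in this class one molecule passes through the saddle point; all at B3LYP-D3(BJ)/def2-SVP, geometries and harmonic frequencies too, as an ideal gas at 298.15 K and 1 atm. To the electronic barrier are added the changes in zero-point energy and thermal enthalpy and the entropy term, which is minus the temperature times the change in entropy. This step's barrier: 87.8 kcal/mol in electronic energy, 81.9 kcal/mol in free energy; the correction is -5.9 kcal/mol. Counted over 102 of the class's steps, the correction has a median of -5.9 kcal/mol; the middle four fifths reach from -6.9 kcal/mol to -5.4 kcal/mol; the step told here lies inside that range. With 5.9 kcal/mol taken off, the electronic barrier met the barrier in free energy within 1.0 kcal/mol in at least four of five counted steps; the same serves for a further step of the class. Here: 87.8 kcal/mol less 5.9 kcal/mol leaves 81.9 kcal/mol, against 81.9 kcal/mol computed: 0.0 kcal/mol apart, inside the margin.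

How often such an estimate holds was counted on some computed cases of the class; for further cases it may hold less often.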